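What sits on the reacting atoms? The step as drawn is `CO/[CH:8]=[CH:9]/[CH2:6][O:2][C:4](N(C)C)=[CH2:7]>>CO[C@@H:8]([CH2:7][C:4](N(C)C)=[O:2])[CH:9]=[CH2:6]`. In the reactant, C4 carries a dimethylamino group, the oxygen O2 and a double bond to the methylene end C7. O2 is bonded to the methylene carbon C6, and C6 to C9. C9 has a double bond to C8, and C8 bears a methoxy group and one hydrogen. The chain of reacting atoms runs C7, C4, O2, C6, C9, C8, with a double bond at each end and O2 and C6 in the middle.

What has become of that chain in the product? C7 is now bonded to C8, and O2 stands on C4 alone. C4 keeps its dimethylamino group and is the carbonyl carbon of a dimethylamide group, with C7 as the methylene carbon next to it. C8 keeps its methoxy group and its hydrogen and is a stereocentre in the product, and C9 and C6 make up the vinyl group on it.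

Which bonds must form and break? C7-C8 forms and O2-C6 breaks: one new bond and one lost, and the other bonds of the chain change their order. At the transition state the reacting atoms form a ring of six atoms, a chair.

How high is the barrier to that chair?

Energies are electronic, at B3LYP-D3(BJ)/def2-SVP; the barrier is counted from the minimum at the reactant end of the path; each number in a solvent rests on single points at the gas-phase geometries and is set against the gas phase; 0.5 kcal/mol or less counts as about the same. The calculation gives the step a barrier of 19.2 kcal/mol in the gas phase.

The chair transition state and the minima on both sides of it stay as optimised. With the conductor-like model, acetonitrile lowers the barrier by 1.1 kcal/mol; toluene lowers it by 0.6 kcal/mol. With SMD, acetonitrile lowers the barrier by 0.6 kcal/mol; toluene lowers it by 0.4 kcal/mol: the second counts as about the same as in the gas phase. The conductor-like model and SMD lie within 0.5 kcal/mol of each other in the barrier, for each solvent.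

Which atoms take part in the change of bonds?

By charge is meant the IAO charge. The labelled atoms are O2, C4, C6, C7, C8 and C9 as drawn, the chain from the methylene end to the methoxy-bearing carbon: at them C7-C8 forms, O2-C6 breaks, C4-O2 rises to a double bond, C6-C9 rises to a double bond, C7-C4 drops to a single bond and C9-C8 drops to a single bond. The labelled atoms bear 0.26 e more charge, whatever its sign, at the transition state than at the reactant end of the path. Of every 100 steps computed alike whose labelled atoms bear over 0.10 e more charge, signs aside, at the transition state, acetonitrile in the conductor-like model lowers the barrier in 64, leaves it about the same in 20 and raises it in 16: this step is one of the 64 with the lower barrier; in SMD acetonitrile lowers this step's barrier.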